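A: In `CC/[C:2](=[N:5]\CC(=O)OC)[N:7](C)[C:4](C)=O>>CC/[C:2]([N:5](CC(=O)OC)[C:4](C)=O)=[N:7]\C` the bonds to make and break are plain: C4-N5 forms and C4-N7 breaks.

B: So the acetyl group leaves N7 and ends up on N5. What happens in the rest of the frame?

A: N7-C2 rises to a double bond and C2-N5 drops to a single bond. The methyl group stays on N7, and the ester arm stays on N5.

B: As drawn, from left to right, this step is a 1,3-shift of an acyl group between the two nitrogens of an amidine.

A: Then the open questions are about the height of the saddle point between the two ends. How high is it? What becomes of that height when the kind of energy changes? And from which minimum do we count?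

B: Begin with the convention for the energies.

A: Here it is: what follows is electronic energy at ωB97M-V/def2-TZVP on geometries from B3LYP-D3(BJ)/def2-SVP in the gas phase, with each barrier counted from the reactant at its lowest located minimum, wherever nothing else is named. For this acyl shift, the calculation finds a barrier of 30.7 kcal/mol in electronic energy above the reactant at its lowest located minimum at ωB97M-V/def2-TZVP//B3LYP-D3(BJ)/def2-SVP in the gas phase.

B: That is the bare electronic number. What happens with zero-point energy?

A: With that term included, the saddle point has a barrier of 29.2 kcal/mol in electronic energy with zero-point energy above the reactant at its lowest located minimum at ωB97M-V/def2-TZVP//B3LYP-D3(BJ)/def2-SVP in the gas phase.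

B: And the next term? What exactly is it?

A: The enthalpy of activation is the difference in heat content between the saddle point and the reactant at constant pressure. For this step it comes out as a barrier of 29.1 kcal/mol in enthalpy above the reactant at its lowest located minimum at ωB97M-V/def2-TZVP//B3LYP-D3(BJ)/def2-SVP in the gas phase.

B: And free energy?

A: The acyl shift then shows a barrier of 29.5 kcal/mol in free energy (harmonic, 1 atm) above the reactant at its lowest located minimum at ωB97M-V/def2-TZVP//B3LYP-D3(BJ)/def2-SVP in the gas phase.

B: What if the low modes are handled after Grimme?

A: The step then has a barrier of 29.2 kcal/mol in free energy (low modes after Grimme, 1 atm) above the reactant at its lowest located minimum at ωB97M-V/def2-TZVP//B3LYP-D3(BJ)/def2-SVP in the gas phase. On the geometries' own functional and basis, going from electronic energy to free energy (low modes after Grimme, 1 atm) at B3LYP-D3(BJ)/def2-SVP in the gas phase lowers the barrier, counted from the reactant at its lowest located minimum, by 1.5 kcal/mol.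

B: Now change the standard state.

A: The harmonic treatment comes to a barrier of 29.5 kcal/mol in free energy (harmonic, 1 M) above the reactant at its lowest located minimum at ωB97M-V/def2-TZVP//B3LYP-D3(BJ)/def2-SVP in the gas phase. The Grimme treatment comes to a barrier of 29.2 kcal/mol in free energy (low modes after Grimme, 1 M) above the reactant at its lowest located minimum at ωB97M-V/def2-TZVP//B3LYP-D3(BJ)/def2-SVP in the gas phase.

B: All of those start from the reactant at its lowest located minimum. What about the minimum that the path itself reaches at the reactant end?

A: That is a starting point of its own. The saddle point then has a barrier of 23.9 kcal/mol in electronic energy above the minimum at the reactant end of the path at ωB97M-V/def2-TZVP//B3LYP-D3(BJ)/def2-SVP in the gas phase.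

B: Where does the step lead?

A: The step has a reaction energy of -5.0 kcal/mol in electronic energy between the minima at the two ends of the path at ωB97M-V/def2-TZVP//B3LYP-D3(BJ)/def2-SVP in the gas phase.

B: The step shows a reaction energy of -6.6 kcal/mol in electronic energy between the minima at the two ends of the path at B3LYP-D3(BJ)/def2-SVP in the gas phase.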